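What sits on the reacting atoms, before anyone says what they do? The reaction as drawn is `C[C:6](N)=[O:8].C[CH:9]1C[N:4]1O>>C[C:6]1(N)[O:8][CH:9](C)C[N:4]1O`. On the left stand two molecules. In the first, C6 carries a methyl group and an amino group and is double-bonded to O8. In the second, C9 carries a methyl group and one hydrogen, and it belongs to a three-membered ring with a methylene carbon and N4. The nitrogen N4 carries a hydroxyl group. On the right stands one molecule with a five-membered ring made of C6, O8, C9, the methylene carbon and N4. There C6 holds four single bonds: to its methyl group, its amino group, O8 and N4.

Which bonds have to change can be read from the same drawing. N4-C6 forms, C9-O8 forms, C9-N4 breaks and C6-O8 drops to a single bond. Two bonds form and one breaks. In the transition state the reacting atoms N4, C6, O8 and C9 form a ring of four atoms. Nothing in the drawing says in what sequence these changes happen or what they cost.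

What could be argued from the structures alone? From the structures one would expect the methyl group to let C9 bear positive character once C9-N4 stretches. The forecaster reasoned that the hydroxyl group would make N4 a reasonable leaving group. It argued that the amino group would push density onto O8 and that C6 would accept the freed nitrogen. The forecaster pictured O8 reaching C9 while the ring bond broke, with N4 closing onto C6 only afterward. So C9-N4 should change before N4-C6 does. The forecaster concluded that the path would run in two stages. It judged that the transition state would be central. The forecaster expected a high barrier because no charge or catalyst would assist the cleavage and O8 would be a weak nucleophile.

What has to be known, then? How high the path climbs, where its highest point lies, in which sequence the bonds move, and how many stages it has. Two conventions come before any number. What follows is electronic energy at B3LYP-D3(BJ)/def2-SVP in the gas phase wherever nothing else is named, with each barrier counted from the complex of the two partners. By bond order is meant the Wiberg bond order in the IAO basis, by charge the IAO charge.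

What do N4-C6, C9-N4 and C9-O8 look like on the way up? At 51% of the stretch of the path in which the bonds change the electronic energy at B3LYP-D3(BJ)/def2-SVP in the gas phase is 52.1 kcal/mol above the complex of the two partners, with N4-C6 at 1.62 Å (bond order 0.66), C9-O8 at 2.63 Å (0.06), C9-N4 at 1.91 Å (0.64).

Is that the highest point of the path? The transition state lies at 65% of the stretch of the path in which the bonds change. The blind forecast that the transition state would be central holds: judged by how far the bond changes have come, the transition state is central.

How high is that saddle point? Its height comes out as a barrier of 56.8 kcal/mol in electronic energy above the complex of the two partners at B3LYP-D3(BJ)/def2-SVP in the gas phase. Beside it stands a barrier of 62.3 kcal/mol in electronic energy above the complex of the two partners at ωB97M-V/def2-TZVP//B3LYP-D3(BJ)/def2-SVP in the gas phase. As for the height, the blind forecast of 38.0 kcal/mol for the barrier in electronic energy above the complex of the two partners at B3LYP-D3(BJ)/def2-SVP in the gas phase came out 18.8 kcal/mol too low.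

Do the bonds change together or one after the other? Each bond has to be timed on its own. N4-C6 is half changed at 30% of the stretch of the path in which the bonds change, and C9-N4 is half changed at 63% of that stretch. C9-O8 is half changed at 80% of that stretch. Concerning the sequence, the blind forecast that C9-N4 would change before N4-C6 along the path does not hold: along the path C9-N4 lags behind N4-C6. Along the path N4-C6 changes before C9-O8.

How many stages does that make? The blind forecast that the path would run in two stages does not hold: the path has a single stage.

One more look is needed at the same three bonds, at the far end of the stretch. At 99% of the stretch of the path in which the bonds change the electronic energy at B3LYP-D3(BJ)/def2-SVP in the gas phase is 19.8 kcal/mol above the complex of the two partners, with N4-C6 at 1.44 Å (bond order 0.95), C9-O8 at 1.66 Å (0.81), C9-N4 at 2.13 Å (0.05). The point at 99% of that stretch is not the path's end: its energy stands 29.0 kcal/mol above the minimum at the product end of the path. The step as a whole has a -9.2 kcal/mol reaction energy in electronic energy between the minima at the two ends of the path at B3LYP-D3(BJ)/def2-SVP in the gas phase.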